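What can be read off the drawing alone? The reactant `CCC[C@H:4]1C[CH:3]=[CH:9][CH:8]=[CH:5]1` is a six-membered ring with a conjugated diene in it. C4 carries the propyl group and the hydrogen H4, and it is bonded to C5, one end of the diene. The diene runs from C5 through C8 and C9 to C3. A ring methylene group joins C3 back to C4. In the product `CCC[C:4]1=[CH:5][CH:8]=[CH:9][CH2:3]C1` the former H4 sits on C3 and the propyl-bearing C4 is part of the diene. So H4-C4 breaks and H4-C3 forms. C4-C5 rises to a double bond, and C5-C8 drops to a single bond. C8-C9 rises to a double bond, and C9-C3 drops to a single bond.

What would somebody say who had only these drawings? The forecaster pictured the hydrogen bridging the ring midway between its two carbons. It reasoned that the hydrogen could not leave one carbon without arriving at the other, so the two bonds to H4 were expected to change together. The forecaster assumed one transition state with no intermediate, so the path should run in a single stage. The forecaster judged that the symmetry of the bridging hydrogen would keep the transition state central. For the height, the forecaster thought that shifts of this kind need heating and that the alkyl group would help only marginally, and it guessed a barrier on these terms.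

Before any number can be trusted, its terms have to be fixed. On the energies: energies are given in electronic energy at B3LYP-D3(BJ)/def2-SVP in the gas phase, unless something else is named, and a barrier is counted from the minimum at the reactant end of the path. For the bonds, by bond order is meant the Wiberg bond order in the IAO basis, by charge the IAO charge.

Now the path, from the reactant end. What has to be known at the start of the stretch is where H4 stands between its two carbons and what the energy is there. In the calculation, 8% into the stretch of the path in which the bonds change, the electronic energy at B3LYP-D3(BJ)/def2-SVP in the gas phase stands at 18.9 kcal/mol above the minimum at the reactant end of the path; H4-C3 is 2.01 Å long (bond order 0.05), H4-C4 is 1.14 Å long (0.84).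

The next thing to ask about is the top. How high is it? The path's own saddle point shows a barrier of 39.8 kcal/mol in electronic energy above the minimum at the reactant end of the path at B3LYP-D3(BJ)/def2-SVP in the gas phase. Is that a matter of one method only? A second level, on the same geometry, brings a barrier of 41.7 kcal/mol in electronic energy above the minimum at the reactant end of the path at ωB97M-V/def2-TZVP//B3LYP-D3(BJ)/def2-SVP in the gas phase. Set against the height, the blind forecast of 25.0 kcal/mol for the barrier in electronic energy above the minimum at the reactant end of the path at B3LYP-D3(BJ)/def2-SVP in the gas phase lies 14.8 kcal/mol under the calculated value.

Where on the path does this top lie? The blind forecast that the transition state would be central holds: judged by how far the bond changes have come, the transition state is central.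

And is there any halt along the way, a second stretch of bond changes? As to the shape of the path, the forecast that the path would run in one stage holds: the path has a single stage.

Then the question of sequence for the two bonds to H4. The forecast that the two bonds would change together along the path is left without a verdict here.

What remains is the product end, where the same two distances and the energy are to be looked at once again. Computed there, 92% into the stretch of the path in which the bonds change, the electronic energy at B3LYP-D3(BJ)/def2-SVP in the gas phase stands at 17.3 kcal/mol above the minimum at the reactant end of the path; H4-C3 is 1.14 Å long (bond order 0.86), H4-C4 is 2.00 Å long (0.05).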